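In the reaction `COC(OC)[C:2](/[CH:8]=[N:3]/C)=[CH:1]/[O:5][C:7](C)=O>>COC(OC)/[C:2](=[CH:8]/[N:3](C)[C:7](C)=O)[CH:1]=[O:5]`, the left side has a methyl group on N3, a methyl group and a carbonyl oxygen on C7, and a dimethoxymethyl group on C2, the carbon next to both C1 and C8. The step drawn here, read from left to right, is a 1,5-shift of an acyl group from oxygen to nitrogen. The reactant is an enol ester joined to an imine: C2 is doubly bonded to C1, C1 carries one hydrogen and O5, and O5 is bonded to the acetyl carbon C7. The other arm at C2 is C8, which carries one hydrogen and is doubly bonded to N3. The product is an enamide that bears an aldehyde group. On the product side, N3 has three carbon neighbours, namely its methyl group, C8 and C7, and it is an amide nitrogen. The new bond is N3-C7, and O5-C7 breaks. C7 passes from O5 to N3 with its methyl group and its carbonyl oxygen. C1-O5 rises to a double bond, and C1 is now the aldehyde carbon on C2. C8-C2 rises to a double bond. N3-C8 drops to a single bond, and C2-C1 drops to a single bond. By reaction energy is meant the difference between the reactant and the product, each at its lowest located minimum; the two levels differ in how the energy is computed, not in the structures: the geometries are those of B3LYP-D3(BJ)/def2-SVP; all energies are electronic energies in the gas phase. For this step the calculation gives a reaction energy of -9.5 kcal/mol at B3LYP-D3(BJ)/def2-SVP and of -6.4 kcal/mol at ωB97M-V/def2-TZVP: the reaction energy shifts by +3.1 kcal/mol. For this class (156 counted steps), the shift has its median at +2.6 kcal/mol; +0.7 kcal/mol to +3.4 kcal/mol holds eight of ten; this step is among those counted and lies inside that span. Given a further step of the class, add 2.6 kcal/mol to its reaction energy at B3LYP-D3(BJ)/def2-SVP to estimate the one at ωB97M-V/def2-TZVP, with a margin of 1.9 kcal/mol (how far that span reaches from its median); that margin is on the change of level alone. On this step: -9.5 kcal/mol plus 2.6 kcal/mol gives -6.9 kcal/mol, where ωB97M-V/def2-TZVP gives -6.4 kcal/mol, 0.5 kcal/mol away, inside the margin.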